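In `O=C1CC[N+:7](=[CH2:5])[N-:3]1.CC(=O)N[CH:2]=[CH2:6]>>CC(=O)N[C@H:2]1[N:3]2C(=O)CC[N:7]2[CH2:5][CH2:6]1`, the left-hand molecule carries a ring of five atoms as drawn. In that ring N3 bears the formal negative charge and stands next to a carbonyl carbon. N7 bears the formal positive charge, is bonded to N3, and holds the methylene carbon C5 by a double bond. The right-hand molecule is an alkene with two different ends: C2 carries the acetamido nitrogen directly, and C6 is a methylene end. Reading across the arrow, C5-C6 forms and N3-C2 forms. In the same step C5-N7 drops to a single bond, and C6-C2 drops to a single bond. The product as drawn holds two fused rings, and both formal charges are gone.

As drawn, from left to right, this step is a 1,3-dipolar cycloaddition of an azomethine imine to an alkene.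

The saddle point of this step has the exo shape, with the acetamido group as the reference group. It and the minima on both sides were optimised at B3LYP-D3(BJ)/def2-SVP in the gas phase, and B3LYP/def2-SVP and ωB97X-D/def2-SVP enter as single points on those geometries. Three questions stand open. What does going to each of the other levels do to the barrier of this step? How high is that barrier at each level? And what becomes of the number when the zero is moved?

Before any number, one convention: the setting, unless another is named: electronic energy, B3LYP-D3(BJ)/def2-SVP, the gas phase, with a barrier measured from the separated molecules.

Take the dispersion term on this saddle point to begin with: at B3LYP-D3(BJ)/def2-SVP, in electronic energy, the D3(BJ) dispersion term lowers the barrier, counted from the separated molecules, by 9.0 kcal/mol. The remaining level has a shift of its own: set against B3LYP-D3(BJ)/def2-SVP, ωB97X-D/def2-SVP//B3LYP-D3(BJ)/def2-SVP raises the barrier, counted from the separated molecules, by 2.2 kcal/mol; both barriers are in electronic energy in the gas phase.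

The barriers themselves come next, in the same order of levels: with the saddle point and the minima on both sides kept as optimised at B3LYP-D3(BJ)/def2-SVP, the barrier in electronic energy above the separated molecules in the gas phase comes to 0.9 kcal/mol at B3LYP-D3(BJ)/def2-SVP, 9.9 kcal/mol at B3LYP/def2-SVP and 3.1 kcal/mol at ωB97X-D/def2-SVP.

Now the reaction energies, again level by level. The step as drawn comes out with a reaction energy of -40.3 kcal/mol at B3LYP-D3(BJ)/def2-SVP in the gas phase, in electronic energy, between the separate, relaxed molecules of the two sides. Next comes a reaction energy of -32.5 kcal/mol at B3LYP/def2-SVP//B3LYP-D3(BJ)/def2-SVP in the gas phase, in electronic energy, between the separate, relaxed molecules of the two sides, and the remaining entry is a reaction energy of -49.1 kcal/mol at ωB97X-D/def2-SVP//B3LYP-D3(BJ)/def2-SVP in the gas phase, in electronic energy, between the separate, relaxed molecules of the two sides.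

The open question of the zero remains. The calculation finds a 15.0 kcal/mol barrier at B3LYP-D3(BJ)/def2-SVP in the gas phase, in electronic energy, above the complex of the two partners. Counted from the complex of the two partners the barrier in electronic energy at B3LYP-D3(BJ)/def2-SVP in the gas phase is 14.1 kcal/mol higher than counted from the separated molecules. One caution: in a basis of this size each partner borrows the other's basis functions once the two are close, which lowers the complex and the transition state by a few kcal/mol against the separated molecules (basis-set superposition). Outside that comparison, ωB97M-V/def2-TZVP, which benchmarks usually find more accurate, gives this step a barrier of 6.1 kcal/mol above the separated molecules and a reaction energy of -43.1 kcal/mol on the same geometries.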